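`C[C:8]([CH3:2])=[C:1](C)[CH-:9][N+:3]#[C:7]c1ccoc1>>C[C:8](=[CH2:2])/[C:1](C)=[CH:9]\[N:3]=[CH:7]\c1ccoc1`

`C[C:8]([CH3:2])=[C:1](C)[CH-:9][N+:3]#[C:7]C#N>>C[C:8](=[CH2:2])/[C:1](C)=[CH:9]\[N:3]=[CH:7]\C#N`

As drawn, from left to right, either reaction is a [1,6] shift of hydrogen from a methyl group, cis to the dipole on the far carbon of the vinyl group, to the nitrile carbon of a C-vinyl nitrile ylide, giving a 2-azatriene.

What stays the same in the 3-furyl member and the cyano member: the whole chain from C2 to N3. C9 carries one hydrogen and the formal negative charge, N3 carries the formal positive charge, and N3 is triple-bonded to C7. C9 is bonded to C1, which holds a methyl group and is double-bonded to C8. C8 holds two methyl groups, and one of them is C2 with its hydrogen H2. In both members the H2-C7 bond forms and the H2-C2 bond breaks. C2-C8 rises to a double bond, C8-C1 drops to a single bond, and C1-C9 rises to a double bond. N3 and C7 are double-bonded in the product.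

The one change is the group on C7: a five-membered ring with one oxygen, joined through a ring carbon, in the 3-furyl member, and a cyano group in the cyano member. It sits directly on C7, an atom that gains a bond. Each product is a neutral open chain: C2 is a methylene end on C8, and C7 holds the former H2 and the group.

Each structure is optimised at B3LYP-D3(BJ)/def2-SVP, and the harmonic frequencies are computed on it at the same level; the barriers are given at B3LYP-D3(BJ)/def2-SVP, in the gas phase, all of them; for either member a barrier is the height above the reactant at its lowest located minimum; no lower barrier is named where the two lie within 1.0 kcal/mol; a free energy here means 298.15 K and an ideal gas at 1 atm for every molecule.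

The 3-furyl member comes to a barrier of 11.5 kcal/mol in electronic energy, the cyano member to one of 13.9 kcal/mol; the 3-furyl member's is the lower by 2.4 kcal/mol.

In free energy, the 3-furyl member has a barrier of 11.3 kcal/mol and the cyano member one of 13.5 kcal/mol; the 3-furyl member's is the lower by 2.2 kcal/mol.

The change from electronic energy to free energy moves the 3-furyl member's barrier by -0.2 kcal/mol and the cyano member's by -0.4 kcal/mol; the gap, the cyano member's barrier less the 3-furyl member's, goes from +2.4 kcal/mol to +2.2 kcal/mol: a move of 0.2 kcal/mol.

Taking the counted pairs of the class together, 123 pairs of 113 reactions, a barrier's move has a median size of 0.7 kcal/mol, a gap's move one of 0.3 kcal/mol, and eight of ten gaps move by no more than 0.8 kcal/mol; of the 40 pairs with a called gap in electronic energy the order is the same in free energy for 30, the other way round for none and too close to call for 10; this pair is among those counted.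

With a further pair of the class in view, the gap in electronic energy stands for the gap in free energy, give or take 0.8 kcal/mol in eight cases of ten; a barrier by itself moves by 0.7 kcal/mol in the median, at least twice as far as a gap (0.3 kcal/mol); none of these numbers says how accurate the harmonic treatment is.

Worked on this pair: a move of 0.2 kcal/mol, within the allowance of 0.8 kcal/mol; and the order stands: the lower barrier is the 3-furyl member's in electronic energy and in free energy.

How often such an estimate holds was counted on some computed cases of the class; for further cases it may hold less often.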